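How high is the barrier when the dichlorophenyl ring swings round on the triazole in this molecule? Here is the drawing: `Clc1c[cH:5][c:11](-[c:8]2[c:4]([n:9](n[n:7]2)CCO)-[c:3]2[cH:1]cc(Cl)cc2)[c:6](c1)[Cl:2]`. The bond to watch is C11-C8, which joins that ring to the triazole. What happens here is the passage of two linked aromatic rings through a common plane. The triazole carries a hydroxyethyl chain on N9, the dichlorophenyl ring on C8 and a chlorophenyl ring on C4, and each of these aryl rings has a chlorine opposite its link to the triazole. A neural network potential named OrbMol v2 provided energies and coordinates. Next to the axis, C6 bears a chlorine, C5 bears a hydrogen, C4 bears an aryl ring and N7 is bare. That drawing leaves several things open. Which atoms meet as the ring goes through? How far does the ring travel between the resting shapes? How near does the chlorine on C6 come to N7, and how near does the hydrogen on C5 come to the neighbouring ring? Does the chlorophenyl ring on C4 sit still meanwhile? Does the end differ in energy from the start? In the flat form C6 lines up with N7, and C5 with C4. The twist of one ring against the other reads 1° at the transition state, against about 80° in the first minimum and about 80° in the second minimum. At the transition state, where C6 meets N7, Cl2···N7 is down to 2.92 Å. At the transition state, where C5 meets C4, H5···C3 is down to 2.35 Å. A turn about C4-C3 comes with the motion. The potential imitates ωB97M-V in def2-TZVPD. Now the energies, which answer the opening question. Gas-phase electronic energy is meant, counted from the starting minimum, where nothing else is named. The ring has to climb a 5.4 kcal/mol barrier in electronic energy, and the thermal count gives a free energy barrier of 6.0 kcal/mol at 298 K (low modes after Grimme). The path was followed from one initial conformer. The end lies at 0.6 kcal/mol in electronic energy against the start, which counts as level. In free energy at 298 K the end lies at 0.4 kcal/mol against the start. A second flat form, C6 beside C4, was left out.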